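`COC(=O)C[c:3]1[n:2][n:1][cH:7][n:9][n:10]1.C[C:5]#[CH:4]>>COC(=O)C[C@@:3]12[N:2]=[N:1][C@@H:7]([N:9]=[N:10]1)[C:5](C)=[CH:4]2`

`COC(=O)C[c:3]1[n:2][n:1][cH:7][n:9][n:10]1.[CH:4]#[CH:5]>>COC(=O)C[C@@:3]12[N:2]=[N:1][C@@H:7]([N:9]=[N:10]1)[CH:5]=[CH:4]2`

The pair shown is made of two reactions of a single class: each time, from left to right as drawn, a Diels-Alder reaction of an azine with an alkyne.

The single change between the two structures is the group on C5: a methyl group in the methyl member, a hydrogen atom in the hydrogen member. On the left-hand side of each reaction stand two molecules. One is the alkyne, with C4 and C5 joined by the triple bond; the other is a six-membered ring of C3, N2, N1, C7, N9 and N10, in which C3 carries a methylene group bearing the ester group. On the right-hand side stands one molecule, in which three bridges of two atoms each link C3 and C7: N2 and N1, N10 and N9, C4 and C5. Two new bonds appear there: C3-C4 forms and C7-C5 forms. No link between two atoms is gone. N2-N1 and N10-N9 rise to double bonds, while C3-N2, C3-N10, N1-C7 and N9-C7 drop to single bonds. C4-C5 drops from a triple to a double bond. The changed group therefore sits directly on an atom whose bonds change. On the left-hand side it stands on the alkyne carbon C5; on the right-hand side it stands on the same C5, now bonded to C7.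

Lower means more negative or less positive, and a lower member is named only where the two differ by more than 1.0 kcal/mol; what is compared throughout is the reaction energy at B3LYP-D3(BJ)/def2-SVP in the gas phase; reactants and products keep the structures optimised at B3LYP-D3(BJ)/def2-SVP, where their harmonic frequencies are computed as well; for both members the reaction energy is taken between the separate, relaxed molecules of the two sides, right-hand side less left-hand side; free energy is meant at 298.15 K, with each molecule as an ideal gas at 1 atm; a product that is one molecule has less free motion than the two reactants had, and only the free energy counts that loss of entropy.

For the reaction energy in electronic energy the calculation returns -40.6 kcal/mol for the methyl member and -43.2 kcal/mol for the hydrogen member; the two differ by 2.6 kcal/mol, with the hydrogen member the lower.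

Taken in free energy, the reaction energy is -23.8 kcal/mol in the methyl member's case and -27.2 kcal/mol in the hydrogen member's: a difference of 3.4 kcal/mol, and the hydrogen member lies lower.

The difference, the hydrogen member's reaction energy less the methyl member's, is what a formal exchange would cost or give: the hydrogen member's reaction forwards together with the methyl member's backwards.

The methyl member's reaction energy shifts by +16.8 kcal/mol between electronic energy and free energy; the hydrogen member's shifts by +16.0 kcal/mol; the difference was -2.6 kcal/mol and becomes -3.4 kcal/mol: a change of 0.8 kcal/mol.

In this class, where 100 pairs of 84 reactions are counted, one reaction energy shifts by 16.9 kcal/mol and a pair's difference by 1.0 kcal/mol (median sizes); in eight pairs out of ten the difference changes by 1.6 kcal/mol at most; ranking is possible in electronic energy for 82 pairs: in free energy the ranking comes out the same in 77, opposite in none, too close to call in 5; the pairs counted for the class include this pair.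

For one more pair from the class, the difference in electronic energy serves as the estimate in free energy, to within 1.6 kcal/mol eight times out of ten; the ranking is kept in 77 of 82 ranked pairs; for a single reaction energy the median shift is 16.9 kcal/mol: at least twice a difference's 1.0 kcal/mol; what is measured is the change of the kind of energy, not the error of the harmonic treatment.

Carried over unchanged, this pair's difference would be off by 0.8 kcal/mol, within the 1.6 kcal/mol allowed; in electronic energy as in free energy, the lower reaction energy belongs to the hydrogen member.

How often such an estimate holds was counted on some computed cases of the class; for further cases it may hold less often.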